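Which bonds change in the step `C/[N:2]=[N+:9](\C)[N-:1]C(=O)C(F)(F)F.C1CC1[CH:3]=[CH2:4]>>C[N:2]1[N:9](C)[N:1](C(=O)C(F)(F)F)[C@@H:3](C2CC2)[CH2:4]1`, and what does the calculation give for its barrier and for a next step of its class?

N2-C4 and N1-C3 have to be made, so two bonds form. N2-N9 drops to a single bond, C4-C3 drops to a single bond, and no bond is broken outright. As drawn, from left to right, this step is a 1,3-dipolar cycloaddition of an azimine to an alkene.

The azimine is `C/[N:2]=[N+:9](\C)[N-:1]C(=O)C(F)(F)F`, an open chain of three nitrogen atoms with N9 in the middle. N2 is one end of this chain: it bears a methyl group and is doubly bonded to N9. N9 bears a second methyl group and the formal positive charge. N1 is the other end: it is singly bonded to N9, has the formal negative charge and bears a trifluoroacetyl group through the carbonyl carbon.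

The alkene is `[CH2:4]=[CH:3]C1CC1`. C3 bears one hydrogen and a cyclopropyl group, a three-membered carbon ring, while C4 is a methylene end with two hydrogens. The cyclopropyl ring and the trifluoroacetyl group are untouched as drawn. N1 attaches to C3, the carbon with the cyclopropyl group, and N2 attaches to C4, the methylene end.

The product `C[N:2]1[CH2:4][C@H:3](C2CC2)[N:1](C(=O)C(F)(F)F)[N:9]1C` holds a new saturated five-membered ring of three nitrogen atoms and two carbon atoms, and it carries no formal charges. In this ring, N2 bears its methyl group and C4, N1 bears its trifluoroacetyl group and C3, and C3 is a stereocentre bearing the cyclopropyl group and one hydrogen.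

Both barriers are electronic energies in the gas phase, counted from the separated molecules, on geometries from B3LYP-D3(BJ)/def2-SVP. The transition state computed for this step is the exo one. 2.4 kcal/mol at B3LYP-D3(BJ)/def2-SVP, 9.4 kcal/mol at B3LYP-D3(BJ)/def2-TZVP: this step's barrier moves by +7.0 kcal/mol between the two. In its class, 154 steps computed alike, the same change comes to +6.4 kcal/mol in the median and to between +4.5 kcal/mol and +7.8 kcal/mol in eight of ten: this step lies inside that span. What to allow for on a next step of this class computed alike: 1.9 kcal/mol around the barrier at B3LYP-D3(BJ)/def2-SVP with the class's median added, as in eight of ten or more of these steps. For this step too the sum came within the allowance: 8.8 kcal/mol, 0.6 kcal/mol from its barrier at B3LYP-D3(BJ)/def2-TZVP.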